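`C[C@@:4]1(c2ccncc2)[CH2:2][CH:8]=[N:3]1>>C/[C:4](c1ccncc1)=[N:3]\[CH:8]=[CH2:2]`

`C[C@@:4]1(C2CCC2)[CH2:2][CH:8]=[N:3]1>>C/[C:4](C1CCC1)=[N:3]\[CH:8]=[CH2:2]`

The two reactions drawn here belong to one class: read from left to right, each is a four-electron ring opening of a 1-azetine.

The two structures differ at one place, the group on C4. The 4-pyridyl member has a pyridine ring there, joined through the ring carbon opposite its nitrogen. The cyclobutyl member has a saturated four-membered carbon ring there, joined through one of its carbons. Each starting molecule is built on a four-membered ring of three carbons and one nitrogen. Read round that ring, C4 is bonded to C2, C2 to C8, C8 to N3 by a double bond, and N3 back to C4. C4 also bears a methyl group, and C2 is a methylene. In both reactions C2-C4 breaks and the ring opens. In the same step, C8-N3 drops to a single bond, C2-C8 rises to a double bond, and N3-C4 rises to a double bond. The varied group sits directly on C4, one end of the bond that breaks, and it stays bonded there. Each product is an open chain: C4 keeps its methyl group and the varied group and is double bonded to N3, and N3 carries a vinyl group built from C8 and C2, with C2 as the terminal methylene.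

The numbers compared are electronic energies at B3LYP-D3(BJ)/def2-SVP; one set of geometries, from the gas phase, serves both media; at 1.0 kcal/mol or less a gap counts as too close to call; a barrier means, for both members, the height above the reactant at its lowest located minimum. The 4-pyridyl member's barrier stands at 31.6 kcal/mol and the cyclobutyl member's at 34.0 kcal/mol in the gas phase; the gap is 2.4 kcal/mol, and the lower barrier is the 4-pyridyl member's. The 4-pyridyl member comes to a barrier of 32.0 kcal/mol in a conductor-like polarizable continuum model of toluene, the cyclobutyl member to one of 34.1 kcal/mol, a gap of 2.1 kcal/mol with the 4-pyridyl member as the lower. The barriers move by +0.4 kcal/mol for the 4-pyridyl member and by +0.1 kcal/mol for the cyclobutyl member between the gas phase and the conductor-like model of toluene; with its sign, as the cyclobutyl member's barrier less the 4-pyridyl member's, the gap reads +2.4 kcal/mol and then +2.1 kcal/mol: a move of 0.3 kcal/mol. Over 399 counted pairs, made of 336 reactions of this class, a barrier's move has a median size of 0.2 kcal/mol, a gap's move one of 0.2 kcal/mol, and eight of ten gaps move by no more than 0.5 kcal/mol; among the 266 pairs with a called gap in the gas phase the order is the same in the conductor-like model of toluene for 256, the other way round for none and too close to call for 10; the count holds this pair too. With a further pair of the class in view, carry the gap over from the gas phase to the conductor-like model of toluene unchanged and allow 0.5 kcal/mol, which covers eight cases of ten; the barriers themselves move no further in this class: 0.2 kcal/mol in the median against 0.2 kcal/mol; the 0.5 kcal/mol comes from the spread of the gaps' moves and holds nothing of the error of the continuum model. Here the gap moves by 0.3 kcal/mol and so lies within the 0.5 kcal/mol that eight of ten keep; the pair's order holds: the 4-pyridyl member has the lower barrier in the gas phase and in the conductor-like model of toluene.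

How often such an estimate holds was counted on some computed cases of the class; for further cases it may hold less often.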